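`N[C:2]1([N:8]=[C:7]=O)CC[CH2:5]1`

Take the ring of reacting atoms at the saddle point: C2, N8, C7 and C5, four atoms in all. Which structures carry them? You start from this reaction: `N[C:2]1([N:8]=[C:7]=O)CC[CH2:5]1>>N[C:2]1=[N:8][C:7](=O)[CH2:5]CC1`. A carbon-carbon bond forms, a carbon-carbon bond breaks, a carbon-nitrogen single bond becomes a double bond and a carbon-nitrogen double bond becomes a single bond: this step and the other members of its class, steps that start from one molecule, taken from two public data sets and computed anew, share this pattern of bonds. Of a structure only the changing bonds, and which of them have an atom in common, decide on membership; 10 non-hydrogen atoms is the largest member's size.

What is the reactant? You have a cyclobutane, a saturated carbon ring made up of C2, C5 and two unlabelled methylene carbons. C5 is itself a methylene carbon, bonded directly to C2. C2 carries two groups beyond the ring: an amino group and an isocyanate group attached through N8. Inside that group, N8 is double-bonded to C7, and C7 is double-bonded to oxygen. Does either molecule carry a formal charge? Neither does, as drawn.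

What changes at these atoms? C5-C2 breaks, and that opens the four-membered ring. C5-C7 forms. C2-N8 rises to a double bond, and C7-N8 drops to a single bond.

What is new in the product? You now have a six-membered ring that contains nitrogen. C2 bears the amino group and a double bond to N8, and C7 is a carbonyl carbon bonded to N8 and C5.

In this class one molecule passes through the saddle point; its barriers here are measured from the minimum at the reactant end of the path, at B3LYP-D3(BJ)/def2-SVP, gas phase, on that level's own geometries and harmonic frequencies. At absolute zero the vibrations still hold energy, the zero-point energy; its change up to the saddle point corrects the electronic barrier. This step has an electronic barrier of 44.8 kcal/mol; with zero-point energy it stands at 43.3 kcal/mol: a correction of -1.5 kcal/mol. Counted over 139 of the class's steps, the correction has a median of -2.6 kcal/mol; the middle four fifths reach from -3.7 kcal/mol to -1.7 kcal/mol; the step told here lies over that range. For a further step of the class: its electronic barrier less 2.6 kcal/mol, margin 1.1 kcal/mol: enough in at least four of five counted steps. For this step the median correction gives 42.2 kcal/mol, the computed barrier 43.3 kcal/mol: a gap of 1.1 kcal/mol, inside the margin; the margin is the longer of that range's two sides from the median, so a step beyond the end nearer the median can still lie inside it.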